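Let us begin with what the forecaster could see, and what it could not. It saw the two drawn structures, `C/N=C(C)/[O+:5]=[C-:9]\[CH3:4]` and `C/N=C(\C)[O:5][CH:9]=[CH2:4]`, the list of bonds that change, and the method. It saw no number from the calculation. What do you read from the drawing yourself? C9 carries a formal negative charge and is joined to O5, which carries a formal positive charge, and to the methyl carbon C4. H4 sits on C4. In the product the former H4 sits on C9. So C4-H4 breaks and C9-H4 forms. The three atoms C4, H4 and C9 make a ring at the saddle point, and O5 stands outside it.

How did the reasoning go from there? The forecaster pictured the reactant as a carbene whose empty orbital on C9 receives a lone pair of O5. It reasoned that a carbene without such a neighbour would pass the hydrogen across with almost no climb. The oxygen was expected to calm C9 and to stabilise the reactant, so the climb should be greater. The forecaster argued that the neighbouring carbon-nitrogen double bond would compete for the same lone pair, so the donation to C9 should be weakened. A climb between these two limits was therefore expected. For the geometry, the forecaster pictured H4 bridging the two carbons with both partial bonds stretched, and it thought that the breaking bond would be the slightly shorter one. Since the reactant was thought to be stabilised, the saddle point should lie in the middle of the path.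

Now to the calculation, and you may start with the geometry. In the reactant minimum you find C4-H4 at 1.11 Å at the reactant end of the path. At the saddle point the optimised structure has C4-H4 at 1.33 Å at the transition state. The forecast of 1.30 Å for C4-H4 was 0.03 Å too short, which counts as a hit. And the new bond? The same structure has C9-H4 at 1.32 Å, on its way to C9-H4 at 1.09 Å at the product end of the path. On this length, the blind forecast of 1.33 Å for C9-H4 at the transition state was 0.01 Å too long, which counts as a hit.

How far have the bonds come? A convention is needed here: the charges are IAO charges and the bond orders are of Wiberg's kind, in the IAO basis, at B3LYP-D3(BJ)/def2-SVP. By that count, C4-H4 stands at 50% of its change in bond order at the transition state, and C9-H4 stands at 47% of its change in bond order. As to the place of the saddle point on the path, the blind forecast that the transition state would be central holds: the saddle point is central.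

How high is the climb? Again a convention comes in: energies are given in electronic energy at ωB97M-V/def2-TZVP//B3LYP-D3(BJ)/def2-SVP in the gas phase, unless something else is named, and a barrier is counted from the minimum at the reactant end of the path. The step ends with a reaction energy of -48.5 kcal/mol in electronic energy between the minima at the two ends of the path at ωB97M-V/def2-TZVP//B3LYP-D3(BJ)/def2-SVP in the gas phase. For the way up, the computed profile has a 20.8 kcal/mol barrier in electronic energy above the minimum at the reactant end of the path at ωB97M-V/def2-TZVP//B3LYP-D3(BJ)/def2-SVP in the gas phase. The blind forecast of 14.0 kcal/mol for the barrier in electronic energy above the minimum at the reactant end of the path at ωB97M-V/def2-TZVP//B3LYP-D3(BJ)/def2-SVP in the gas phase was 6.8 kcal/mol too low.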